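Where between these two structures does the top of the climb lie, and how high is it? The step as drawn is `CC[C:3](=[O:2])[C:6](COC)([O-:4])[CH2:7]OC>>CC[C@@:3]([O-:2])([C:6](COC)=[O:4])[CH2:7]OC`. The step drawn here, read from left to right, is an alpha-ketol rearrangement of an alkoxide, a carbon group passing from the carbinol carbon to the carbonyl carbon.

Start with the left-hand structure. C6 carries the alkoxide oxygen O4, the carbonyl carbon C3 and two identical arms, each a methylene with a methoxy group on it; C7 is the methylene of one of those arms. C3 carries the carbonyl oxygen O2 and an ethyl group. On the right, C7 and its methoxy group sit on C3, and the negative charge has moved from O4 to O2. So C7-C3 forms and C6-C7 breaks. O4-C6 rises to a double bond, and C3-O2 drops to a single bond. The ethyl group and the second arm stay where they are.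

That leaves several questions open. How long are the two carbon-carbon bonds at the saddle point, and how far has each come? Does the moving carbon take on charge as it travels? Does the path pause anywhere on the way?

The breaking bond starts out as C6-C7 measuring 1.57 Å at the reactant end of the path, and the new bond ends up as C7-C3 measuring 1.57 Å at the product end of the path. The optimised saddle point has 2.17 Å for C7-C3 and 2.19 Å for C6-C7 at the transition state, and it is marked by a single imaginary frequency of 243i cm-1. Length is one yardstick and bond order is the other, and bond orders are Wiberg bond orders in the IAO basis and charges are IAO charges, at B3LYP-D3(BJ)/ma-def2-SVP (with p functions on hydrogen). The new bond stands at a bond order of 0.30 for C7-C3 at the transition state, the breaking bond at a bond order of 0.33 for C6-C7. Which of the two has come further? Measured against its whole change, C7-C3 has made 32% of its change in bond order, while C6-C7 has made 65% of its change in bond order. At the transition state, C7-C3 is less advanced than C6-C7. The two carbon-oxygen bonds on either side of the shift stand at a bond order of 1.44 for O4-C6 at the transition state and a bond order of 1.44 for C3-O2. On average the two forming and breaking bonds stand at 49% of their change in bond order, and this is a central transition state.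

Now the moving carbon. C7 goes from a charge of -0.06 e on C7 at the reactant end of the path to a charge of -0.15 e on C7 at the transition state. Its new partner C3 goes from a charge of 0.37 e on C3 at the reactant end of the path to a charge of 0.29 e on C3 at the transition state.

And the pause? Along the path the bonds change in one stage.

That leaves the height of the climb. What follows is enthalpy at ωB97M-V/def2-TZVP on geometries from B3LYP-D3(BJ)/ma-def2-SVP (with p functions on hydrogen) in a conductor-like polarizable continuum model of water, with each barrier counted from the minimum at the reactant end of the path, wherever nothing else is named; the geometries were optimised in that medium too. The climb comes out as a 19.4 kcal/mol barrier at ωB97M-V/def2-TZVP//B3LYP-D3(BJ)/ma-def2-SVP (with p functions on hydrogen) in a conductor-like polarizable continuum model of water, in enthalpy, above the minimum at the reactant end of the path. The right-hand structure stands at a reaction energy of -1.7 kcal/mol at ωB97M-V/def2-TZVP//B3LYP-D3(BJ)/ma-def2-SVP (with p functions on hydrogen) in a conductor-like polarizable continuum model of water, in enthalpy, between the minima at the two ends of the path.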